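Which bonds have to be made and broken between the labelled atoms of `[CH:1]#[N+:5][NH-:4].C[C@@H](C(F)(F)F)[CH:2]=[O:7]>>C[C@@H](C(F)(F)F)[C@@H:2]1[NH:4][N:5]=[CH:1][O:7]1`, and what does the calculation give for the barrier of this step beside those of its class?

As drawn, from left to right, this step is a 1,3-dipolar cycloaddition of a nitrile imine to a carbonyl group.

Two bonds have to be made: C1-O7 and N4-C2. No link between two atoms is broken outright as drawn. C1-N5 drops from a triple to a double bond, and O7-C2 drops to a single bond. N5-N4 is drawn as a single bond on both sides of the arrow.

The nitrile imine is a chain of three heavy atoms: C1, N5 and N4. C1 is its carbon end and carries one hydrogen and no other substituent. N5, in the middle, bears the formal positive charge and no hydrogen. N4, at the other end, bears the formal negative charge and one hydrogen.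

The carbonyl partner is an aldehyde. Its carbon C2 carries one hydrogen, is double-bonded to O7, and is joined to a stereocentre that bears a methyl group, a trifluoromethyl group and a hydrogen. That stereocentre is outside the bond changes, and it keeps the same groups in the product.

The product has a new five-membered ring of C2, N4, N5, C1 and O7, and it carries no formal charges. In it C1 bears its hydrogen, O7 and a double bond to N5, and N4 bears its hydrogen. C2 is a new stereocentre, bearing its hydrogen, O7, N4 and the side chain.

On geometries from B3LYP-D3(BJ)/def2-SVP throughout: electronic energies in the gas phase, with barriers from the separated molecules.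

Between B3LYP-D3(BJ)/def2-SVP and ωB97M-V/def2-TZVP this step's barrier moves by +2.0 kcal/mol: from 3.1 kcal/mol to 5.1 kcal/mol.

That move has a median of +2.4 kcal/mol in its class (39 steps computed alike) and runs from +1.5 kcal/mol to +4.5 kcal/mol in eight of ten: this step lies inside that span.

In eight of ten or more of these steps the class's median, added to the barrier at B3LYP-D3(BJ)/def2-SVP, gave the barrier at ωB97M-V/def2-TZVP to within 2.1 kcal/mol: on a next step of the class computed alike allow for that much.

On this step itself 3.1 kcal/mol with the median added gives 5.5 kcal/mol, 0.4 kcal/mol from the 5.1 kcal/mol at ωB97M-V/def2-TZVP: within that allowance; without the median added the miss is 2.0 kcal/mol; this step is itself among the 39 steps counted.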